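Question: for the rearrangement `[H]/[N:1]=[C:6](\OC=O)[CH:5]=O>>O=C[O+]=[C-:6][NH:1][CH:5]=O`, how high is the barrier, and how does that number move when the level of theory is changed while the geometries are kept?

Answer. Two bonds have to change as drawn: N1-C5 forms and C6-C5 breaks. In the reactant `[H]/[N:1]=[C:6](\OC=O)[CH:5]=O`, C6 carries three neighbours: the imine nitrogen N1, joined by a double bond, the oxygen of the formyloxy group, and the formyl carbon C5. In the product `O=C[O+]=[C-:6][NH:1][CH:5]=O`, the formyl group stands on N1, which keeps its hydrogen. C6 is then left with two neighbours, N1 and the oxygen, and is drawn with a negative formal charge next to a positively charged oxygen. The formyl group therefore migrates from C6 to the neighbouring atom N1. The bond N1-C6 is drawn double in the reactant and drops to a single bond in the product, while the bond from C6 to the formyloxy oxygen rises from single to double as drawn. At the saddle point the reacting atoms N1, C5 and C6 form a ring of three atoms.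

The saddle point and the minima on both sides of it were optimised at B3LYP-D3(BJ)/def2-SVP in the gas phase; every other level is a single point on those geometries. Throughout this answer, energies are given in electronic energy at B3LYP-D3(BJ)/def2-SVP in the gas phase, unless something else is named, and a barrier is counted from the minimum at the reactant end of the path. How high is the climb at the geometry's own level, and where does the path end? The calculation gives a barrier of 54.4 kcal/mol in electronic energy above the minimum at the reactant end of the path at B3LYP-D3(BJ)/def2-SVP in the gas phase. For the product side it gives a reaction energy of 19.6 kcal/mol in electronic energy between the minima at the two ends of the path at B3LYP-D3(BJ)/def2-SVP in the gas phase.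

What does the dispersion term contribute? According to the calculation, at B3LYP-D3(BJ)/def2-SVP, in electronic energy, the D3(BJ) dispersion term raises the barrier, counted from the minimum at the reactant end of the path, by 1.2 kcal/mol. And what is the reaction energy once that term is left out? For the product side the calculation gives a reaction energy of 18.3 kcal/mol in electronic energy between the minima at the two ends of the path at B3LYP/def2-SVP//B3LYP-D3(BJ)/def2-SVP in the gas phase.

What do the two other functionals, each with its own basis set, give? According to the calculation, going from B3LYP-D3(BJ)/def2-SVP to M06-2X/def2-TZVP//B3LYP-D3(BJ)/def2-SVP, in electronic energy in the gas phase, moves the barrier, counted from the minimum at the reactant end of the path, by 0.5 kcal/mol, which counts as about the same. The product side comes out with a reaction energy of 19.0 kcal/mol in electronic energy between the minima at the two ends of the path at M06-2X/def2-TZVP//B3LYP-D3(BJ)/def2-SVP in the gas phase. For the remaining functional, going from B3LYP-D3(BJ)/def2-SVP to ωB97M-V/def2-TZVP//B3LYP-D3(BJ)/def2-SVP, in electronic energy in the gas phase, moves the barrier, counted from the minimum at the reactant end of the path, by 0.1 kcal/mol, which counts as about the same. There the calculation gives a reaction energy of 18.7 kcal/mol in electronic energy between the minima at the two ends of the path at ωB97M-V/def2-TZVP//B3LYP-D3(BJ)/def2-SVP in the gas phase.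

What do the four barriers look like side by side? By the calculation, with the saddle point and the minima on both sides kept as optimised at B3LYP-D3(BJ)/def2-SVP, the barrier in electronic energy above the minimum at the reactant end of the path in the gas phase comes to 53.2 kcal/mol at B3LYP/def2-SVP, 53.9 kcal/mol at M06-2X/def2-TZVP, 54.5 kcal/mol at ωB97M-V/def2-TZVP and 54.4 kcal/mol at B3LYP-D3(BJ)/def2-SVP.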